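The bonds to be made and broken are read from the labelled reaction, `O=C1CC[N+:9](=[CH2:1])[N-:4]1.C1CC1[CH:7]=[CH2:8]>>O=C1CC[N:9]2[CH2:1][C@H:7](C3CC3)[CH2:8][N:4]12`. The step drawn here, read from left to right, is a 1,3-dipolar cycloaddition of an azomethine imine to an alkene. Two bonds form, C1-C7 and N4-C8, and each joins an atom of one reactant to an atom of the other. C1-N9 drops to a single bond, and C7-C8 drops to a single bond. The reactant `[CH2:1]=[N+:9]1CCC(=O)[N-:4]1` is a five-membered ring of N4, N9, two methylene carbons and a carbonyl carbon. N9 bears the formal positive charge, and C1 is the exocyclic methylene carbon attached to it. N4 bears the formal negative charge and is bonded to N9 and to the carbonyl carbon. In the reactant `[CH2:8]=[CH:7]C1CC1`, C8 is a methylene end, and C7 holds one hydrogen and the cyclopropyl group. The product `O=C1CC[N:9]2[CH2:1][C@H:7](C3CC3)[CH2:8][N:4]12` carries no formal charges and has a new five-membered ring of N9, C1, C7, C8 and N4, fused to the original ring through the two nitrogen atoms. C7, bearing the cyclopropyl group, is drawn as a stereocentre in the product. The structures are the gas-phase ones throughout, and a solvent model is laid on them in single-point calculations; all barriers rest on electronic energies from B3LYP-D3(BJ)/def2-SVP; a barrier is counted from the separated molecules. The barrier of this step is 12.3 kcal/mol in a conductor-like polarizable continuum model of acetonitrile, 11.9 kcal/mol in the SMD (solvation model based on density) continuum model of acetonitrile, a shift of -0.4 kcal/mol with the change of model. Looking at all 247 counted steps of this class, a median shift of -0.7 kcal/mol is found, and a span of -1.2 kcal/mol to -0.4 kcal/mol for eight of ten; this step, itself counted, lies at the upper edge of that span. With a further step of the class in view, the estimate of the barrier in the SMD model of acetonitrile is the value in the conductor-like model of acetonitrile less 0.7 kcal/mol, the margin being 0.5 kcal/mol, the farthest that the span runs from its median; the margin is as wide as the shift scatters in the class and says nothing of a model's accuracy; at 0.5 kcal/mol the margin is over half of the median's 0.7 kcal/mol: the rule says which way the barrier shifts rather than how far. Carried out on this step, the rule gives 12.3 kcal/mol less 0.7 kcal/mol, that is 11.6 kcal/mol, and the calculation in the SMD model of acetonitrile has 11.9 kcal/mol, and that leaves 0.3 kcal/mol, inside the margin; without the 0.7 kcal/mol of the rule the gap is 0.4 kcal/mol.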